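`C[C:2]#[N+:1][C-:4](C)[C:6](C)=[O:8]>>C[c:2]1[n:1][c:4](C)[c:6](C)[o:8]1`

`C[C:2]#[N+:1][C-:4](Br)[C:6](C)=[O:8]>>C[c:2]1[n:1][c:4](Br)[c:6](C)[o:8]1`

The pair shown is made of two reactions of a single class: each time, from left to right as drawn, a ring closure of a C-acyl nitrile ylide to an oxazole.

The single change between the two structures is the group on C4: a methyl group in the methyl member, a bromine atom in the bromo member. The left-hand side of each reaction is an open-chain nitrile ylide, with a formal positive charge on N1 and a formal negative charge on C4. The right-hand side is a neutral oxazole, a five-membered ring. The new bond is C2-O8, which closes the ring. The triple bond C2-N1 of the left-hand side is gone, and C2-N1 is a double bond in the ring. C6-O8 drops to a single bond, and C4-C6 rises to a double bond. On both sides the changed group stands on C4, an atom whose bonds change. C4 is no end of the new bond: it lies next to N1 and C6, and these are bonded to C2 and O8.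

Reactants and products keep the structures optimised at B3LYP-D3(BJ)/def2-SVP, at whichever level their energy is computed; a reaction energy is, for both members, the difference between the reactant and the product, each at its lowest located minimum, left-hand side subtracted from right-hand side; two reaction energies within 1.0 kcal/mol of each other are too close to call; otherwise the more negative one is named as the lower; what is compared throughout is the electronic reaction energy in the gas phase.

For the reaction energy at B3LYP-D3(BJ)/def2-SVP the calculation returns -44.0 kcal/mol for the methyl member and -41.9 kcal/mol for the bromo member; the methyl member's reaction energy is the lower of the two, by 2.1 kcal/mol.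

At ωB97M-V/def2-TZVP the reaction energy of the methyl member is -52.3 kcal/mol and that of the bromo member -50.6 kcal/mol: the methyl member is lower in reaction energy by 1.7 kcal/mol.

The bromo member's reaction energy less the methyl member's equals the energy of an exchange on paper, in which the bromo member's reaction runs forwards and the methyl member's backwards.

Putting ωB97M-V/def2-TZVP in place of B3LYP-D3(BJ)/def2-SVP shifts the methyl member's reaction energy by -8.3 kcal/mol and the bromo member's by -8.7 kcal/mol; the difference between the two changes by 0.4 kcal/mol, from +2.1 kcal/mol to +1.7 kcal/mol.

Within the class (40 counted pairs from 41 reactions), this change of level shifts a reaction energy by 8.1 kcal/mol and the difference within a pair by 0.5 kcal/mol, median sizes; in eight pairs out of ten the difference changes by at most 0.9 kcal/mol; 29 pairs can be ranked at B3LYP-D3(BJ)/def2-SVP, and at ωB97M-V/def2-TZVP the ranking is unchanged in 27, reversed in none and lost, as too close, in 2; this pair is one of the pairs counted for the class.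

For one more pair from the class, estimate the difference at ωB97M-V/def2-TZVP by the one at B3LYP-D3(BJ)/def2-SVP; eight times out of ten the two lie within 0.9 kcal/mol; the ranking is kept in 27 of 29 ranked pairs; a difference changes by 0.5 kcal/mol in the median, a reaction energy on its own shifts by 8.1 kcal/mol: at least twice as much; the 0.9 kcal/mol reflects how the differences scatter, not how accurate either level is.

This pair's own difference changes by 0.4 kcal/mol between the two settings, within the rule's 0.9 kcal/mol; at B3LYP-D3(BJ)/def2-SVP as at ωB97M-V/def2-TZVP, the lower reaction energy belongs to the methyl member.

How often such an estimate holds was counted on some computed cases of the class; for further cases it may hold less often.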